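In `O=[C:2]=[C:1](Cl)Cl.CC(=O)N(C)C[C:3]#[CH:5]>>CC(=O)N(C)C[C:3]1=[CH:5][C:2](=O)[C:1]1(Cl)Cl`, C1 carries two chlorine atoms and is doubly bonded to C2, and C2 is doubly bonded to the oxygen. In the alkyne, C5 is the end of the triple bond and holds a hydrogen, while C3 holds a methylene group that leads to an amide nitrogen bearing a methyl and an acetyl group.

Which bonds change between the left side and the right side? C1-C3 forms, and C2-C5 forms. C1-C2 drops to a single bond. C5-C3 is a triple bond on the left and stands as a double bond on the right. The drawn product has a four-membered ring of C1, C2, C5 and C3, with the chlorines on C1, the carbonyl group at C2 and the methylene group on C3.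

As drawn, from left to right, this step is a [2+2] cycloaddition of a ketene with an alkyne to a cyclobutenone.

Where do the geometries come from? The saddle point and the minima on both sides were optimised at B3LYP-D3(BJ)/def2-SVP in the gas phase, and each further level named here is a single point on those geometries. Energies are given in electronic energy at B3LYP-D3(BJ)/def2-SVP in the gas phase and a barrier is counted from the separated molecules, unless something else is named.

What does a change of level do to the barrier on these geometries?

Keeping the basis set of the optimisation, in electronic energy in the gas phase, the change from B3LYP-D3(BJ)/def2-SVP to B3LYP/def2-SVP//B3LYP-D3(BJ)/def2-SVP raises the barrier, counted from the separated molecules, by 8.6 kcal/mol. With a swap of the basis set alone, in electronic energy in the gas phase, the change from B3LYP-D3(BJ)/def2-SVP to B3LYP-D3(BJ)/6-31G(d)//B3LYP-D3(BJ)/def2-SVP lowers the barrier, counted from the separated molecules, by 1.5 kcal/mol. With both of these changes made at once, in electronic energy in the gas phase, the change from B3LYP-D3(BJ)/def2-SVP to B3LYP/6-31G(d)//B3LYP-D3(BJ)/def2-SVP raises the barrier, counted from the separated molecules, by 7.1 kcal/mol. With a different functional on that same basis set, in electronic energy in the gas phase, the change from B3LYP-D3(BJ)/def2-SVP to M06-2X/6-31G(d)//B3LYP-D3(BJ)/def2-SVP raises the barrier, counted from the separated molecules, by 2.8 kcal/mol.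

How high does the barrier stand at each level? The starting figure is a barrier that comes to 5.5 kcal/mol in electronic energy above the separated molecules at B3LYP-D3(BJ)/def2-SVP in the gas phase. The first single point gives a barrier that comes to 14.1 kcal/mol in electronic energy above the separated molecules at B3LYP/def2-SVP//B3LYP-D3(BJ)/def2-SVP in the gas phase. For the second, the saddle point stands at a barrier that comes to 4.0 kcal/mol in electronic energy above the separated molecules at B3LYP-D3(BJ)/6-31G(d)//B3LYP-D3(BJ)/def2-SVP in the gas phase. The third single point brings a barrier that comes to 12.6 kcal/mol in electronic energy above the separated molecules at B3LYP/6-31G(d)//B3LYP-D3(BJ)/def2-SVP in the gas phase. The fourth gives a barrier that comes to 8.3 kcal/mol in electronic energy above the separated molecules at M06-2X/6-31G(d)//B3LYP-D3(BJ)/def2-SVP in the gas phase.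

What lies between the two sides of the step, once the molecules are taken apart and relaxed? The starting figure here is a -62.5 kcal/mol reaction energy in electronic energy between the separate, relaxed molecules of the two sides at B3LYP-D3(BJ)/def2-SVP in the gas phase. The first single point gives a -53.1 kcal/mol reaction energy in electronic energy between the separate, relaxed molecules of the two sides at B3LYP/def2-SVP//B3LYP-D3(BJ)/def2-SVP in the gas phase. For the second, the step comes out with a -63.5 kcal/mol reaction energy in electronic energy between the separate, relaxed molecules of the two sides at B3LYP-D3(BJ)/6-31G(d)//B3LYP-D3(BJ)/def2-SVP in the gas phase. The third brings a -54.1 kcal/mol reaction energy in electronic energy between the separate, relaxed molecules of the two sides at B3LYP/6-31G(d)//B3LYP-D3(BJ)/def2-SVP in the gas phase. The fourth gives a -63.0 kcal/mol reaction energy in electronic energy between the separate, relaxed molecules of the two sides at M06-2X/6-31G(d)//B3LYP-D3(BJ)/def2-SVP in the gas phase.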